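Bonds to make and break in `F[C:6]([CH:7]=[C:1]=[O:5])=[O:2].C[C:8]#[C:9]C>>C[c:8]1[o:2][c:6](F)[cH:7][c:1](=[O:5])[c:9]1C`: O2-C8 and C1-C9 are the two to make, and the list of bonds to break is empty. As drawn, from left to right, this step is a [4+2] cycloaddition of an alpha-oxoketene with an alkyne to a 4H-pyran-4-one.

Notes for later, partner by partner. The oxoketene `F[C:6]([CH:7]=[C:1]=[O:5])=[O:2]` is a chain of five heavy atoms, running O2, C6, C7, C1, O5, with a fluorine hanging off C6. C6 has a double bond to O2 and a single bond to C7, and with the fluorine that end is an acyl fluoride. C7 carries the one hydrogen of the molecule and has a double bond to C1. C1 is the ketene carbon, with double bonds on both sides, to C7 and to O5. The alkyne `C[C:8]#[C:9]C` is a chain of four carbons with the triple bond C8-C9 in the middle and a methyl group on each of C8 and C9. Those two alkyne carbons carry the same substituent, and only the labels tell them apart.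

Now the changes. O2-C8 joins the acyl oxygen to one alkyne carbon, and C1-C9 joins the ketene carbon to the other. The four-atom stretch O2, C6, C7, C1 of the oxoketene thus bridges the two alkyne carbons. Within that stretch, O2-C6 drops to a single bond, C7-C1 drops to a single bond, and C6-C7 rises to a double bond. C8-C9 drops from a triple to a double bond. Every atom of both partners ends up in the one product, with fluorine, hydrogen and the two methyl groups still on their original carbons. New in `C[c:8]1[o:2][c:6](F)[cH:7][c:1](=[O:5])[c:9]1C` is the six-membered ring, with O2 as its ring oxygen and C1 as a ring carbonyl carbon carrying O5.

B3LYP-D3(BJ)/def2-SVP for energies, geometries and harmonic frequencies alike, ideal gases at 298.15 K and 1 atm each; in this class two molecules meet at the saddle point, and barriers count from the separated molecules. Added here are the changes in zero-point energy and thermal enthalpy and the entropy term, which is minus the temperature times the change in entropy. In electronic energy 13.3 kcal/mol, in free energy 27.1 kcal/mol: this reaction's correction comes to +13.8 kcal/mol. The entropy term alone comes to +13.4 kcal/mol: at the saddle point two molecules move as one unit, and free motion has turned into vibration. Over 239 counted reactions of the class: a median of +12.7 kcal/mol, +11.4 kcal/mol to +13.9 kcal/mol for four in five; here it lies inside that range. Adding 12.7 kcal/mol to the electronic barrier of each of these reactions gave the one in free energy to within 1.3 kcal/mol in at least four cases in five: the margin to keep. Here: 26.0 kcal/mol by the sum, 27.1 kcal/mol by the calculation: 1.1 kcal/mol apart, inside the margin. B3LYP-D3(BJ)/def2-SVP puts this step's electronic barrier too low: on the same geometries ωB97M-V/def2-TZVP gives 20.7 kcal/mol.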